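`NC(=O)[CH:9]=[CH2:4].O=[N+]([O-])c1ccc([C:10](=[O:8])[O:5][OH:7])cc1`

Which barrier, which lengths for C4-O7 and O7-H7, and which position of the transition state belong to the step `NC(=O)[CH:9]=[CH2:4].O=[N+]([O-])c1ccc([C:10](=[O:8])[O:5][OH:7])cc1>>NC(=O)[C@@H:9]1[CH2:4][O:7]1.O=[N+]([O-])c1ccc([C:10]([OH:8])=[O:5])cc1`?

The forecaster reasoned that the oxygen transfer would be electrophilic, and that the amide group on the alkene would therefore raise the barrier. It reasoned that the nitro group on the aryl ring would make O7 a better electrophile and would lower the barrier somewhat. The forecaster concluded that the barrier would come from a balance of these two effects. It expected C4 to bind O7 first because it mistook C4, farther from the amide group, for the more nucleophilic site, when the amide in fact makes C4 the electrophilic end of the alkene. H7 was expected to have moved only a little toward O8, leaving O7-H7 mildly stretched. The forecaster pictured O7-O5 and the two new carbon-oxygen bonds as midway through their change, and it concluded that the transition state would be central.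

As drawn, from left to right, this step is an epoxidation of an alkene by a peracid (the Prilezhaev reaction).

Partner A is `[CH2:4]=[CH:9]C(N)=O`, which bears C4 and C9, and partner B is `[O:8]=[C:10]([O:5][OH:7])c1ccc([N+](=O)[O-])cc1`, which bears H7, O5, O7, O8 and C10. C9 carries the amide group, and C4 is the methylene end of the double bond. O7 stands at the end of the peroxy chain, bonded to O5 and to H7. C10 carries O8 as its carbonyl oxygen and O5 as its single-bonded oxygen; in the acid on the product side the two have swapped roles, with the former H7 on O8 and O5 as the carbonyl oxygen. The alkene side ends as a three-membered ring holding one oxygen. C4-O7, C9-O7 and H7-O8 form, while O7-H7 and O7-O5 break and C4-C9 drops from a double to a single bond.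

The path has a single stage, and its saddle point has a single imaginary frequency of 432i cm-1. Along that motion, of the stretching of the several forming and breaking bonds in the imaginary mode, C4-O7 makes up 38%, and of the stretching of the several forming and breaking bonds in the imaginary mode, O7-O5 makes up 32%.

Which orbital pair meets across the partners? Partner A brings the HOMO of partner A at -6.9 eV at B3LYP-D3(BJ)/def2-SVP, and partner B brings the LUMO of partner B at -3.3 eV at B3LYP-D3(BJ)/def2-SVP. The gap from the HOMO of partner B to the LUMO of partner A at B3LYP-D3(BJ)/def2-SVP, 6.9 eV, is larger than the gap from the HOMO of partner A to the LUMO of partner B at B3LYP-D3(BJ)/def2-SVP, 3.7 eV.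

By bond order is meant the Wiberg bond order in the IAO basis, by charge the IAO charge, at B3LYP-D3(BJ)/def2-SVP. Between the partners, partner A has given up 0.31 e of charge at the transition state, and partner B has taken up 0.31 e of charge at the transition state. On partner B the calculation has O5 with a charge of -0.16 e at the reactant end of the path, then O5 with a charge of -0.34 e at the transition state.

Now the energies. Unless the sentence names something else, read every energy as electronic energy at B3LYP-D3(BJ)/def2-TZVP on geometries from B3LYP-D3(BJ)/def2-SVP in the gas phase and every barrier as measured from the separated molecules. Over the whole step the calculation has a reaction energy of -47.1 kcal/mol at B3LYP-D3(BJ)/def2-TZVP//B3LYP-D3(BJ)/def2-SVP in the gas phase, in electronic energy, between the separate, relaxed molecules of the two sides. The energy at the saddle point splits into the distortion of each partner and their interaction. The 3.9 kcal/mol of electronic energy to distort partner A, the 26.6 kcal/mol of electronic energy to distort partner B and the electronic interaction energy of -18.5 kcal/mol between them add up to the barrier of 12.0 kcal/mol in electronic energy above the separated molecules at B3LYP-D3(BJ)/def2-SVP in the gas phase. The height asked for comes out as a 13.7 kcal/mol barrier at B3LYP-D3(BJ)/def2-TZVP//B3LYP-D3(BJ)/def2-SVP in the gas phase, in electronic energy, above the separated molecules. The blind forecast of 19.0 kcal/mol for the barrier in electronic energy above the separated molecules at B3LYP-D3(BJ)/def2-TZVP//B3LYP-D3(BJ)/def2-SVP in the gas phase was 5.3 kcal/mol too high.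

Now the geometry, beginning with the bond from the methylene end. The product end has C4-O7 at 1.43 Å at the product end of the path, and the optimised saddle point has C4-O7 at 1.98 Å at the transition state. The forecast of 2.00 Å for C4-O7 was 0.02 Å too long, which counts as a hit. C9-O7 at the transition state, 2.20 Å, is longer than C4-O7, 1.98 Å.

The bond that holds the proton on the peroxy chain runs from O7-H7 at 0.99 Å at the reactant end of the path to O7-H7 at 1.02 Å at the transition state. The forecast of 1.04 Å for O7-H7 was 0.02 Å too long, which counts as a hit. The bond that receives the proton has H7-O8 at 1.60 Å. The peroxide link runs from O7-O5 at 1.43 Å at the reactant end of the path to O7-O5 at 1.83 Å at the transition state.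

Bond orders give the second view of the same structure. The bond order of C4-O7 at the transition state, 0.36, is larger than that of C9-O7, 0.26, and the bond order of O7-O5 at the transition state, 0.52, is smaller than that of O7-H7, 0.69.

How far along is the saddle point? C4-O7 stands at 38% of its change in bond order at the transition state, and C9-O7 stands at 28% of its change in bond order. O7-O5 stands at 47% of its change in bond order. O7-H7 stands at 12% of its change in bond order, and H7-O8 stands at 13% of its change in bond order. The several forming and breaking bonds have made 28% of their change in bond order on average. The blind forecast that the transition state would be central does not hold: this is an early transition state.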